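What stands around the reacting atoms? The starting structure `[O:4]=[C:3]1[C@H:9]2[CH:6]=[CH:10][C@@H:1]1[NH:8]2` is a bridged bicycle. The two bridgehead carbons C1 and C9 are joined three times over: through the carbonyl carbon C3, which bears O4, through the amine nitrogen N8, which carries a hydrogen, and through the two alkene carbons C10 and C6. Each bridgehead also carries one hydrogen.

Which bonds does each path touch? Path 3, `[O:4]=[C:3]1[C@H:9]2[CH:6]=[CH:10][C@@H:1]1[NH:8]2>>[O:4]=[c:3]1[nH:8][cH:1][cH:10][cH:6][cH:9]1`, gives `[O:4]=[c:3]1[cH:9][cH:6][cH:10][cH:1][nH:8]1`. In it C3-N8 forms, C3-C1 breaks and N8-C9 breaks, and the reacting atoms make a ring of six at the transition state. Path 2 gives `[C-:3]#[O+:4]` and `[cH:10]1[cH:6][cH:9][nH][cH:1]1`. There C3-C1 breaks and C3-C9 breaks, and the carbonyl bridge departs as a molecule of its own. Path 1 gives `[CH2:6]=C[C@@H]1[NH:8][C+:9]=C1[O-]`, drawn with a positive carbon beside the nitrogen and a negative oxygen. There C9-C6 breaks, C9-H9 breaks and C6-H9 forms, in a ring of three reacting atoms.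

What would one expect from the structures alone? The forecaster reasoned that the bicycle already holds a five-membered nitrogen ring that would become aromatic once the carbonyl carbon is gone. It expected the loss of the carbonyl bridge on path 2 to be the easiest way. The forecaster thought that path 3 would end in a stable aromatic product, but that moving three bonds at once would demand an awkward geometry. It expected this path to come second. The forecaster argued that path 1 would pay for separating charge in the gas phase, that a hydrogen shifting across a breaking bond should be poorly placed, and that no payoff would compensate. It expected this path to be the hardest.

How far have the bonds come on path 3? For what follows, charges are IAO charges and bond orders are Wiberg bond orders in the IAO basis, at B3LYP-D3(BJ)/def2-SVP. The calculation gives that C3-N8 stands at 74% of its change in bond order at the transition state of path 3, and that C3-C1 stands at 69% of its change in bond order. The third bond is another matter: N8-C9 stands at 22% of its change in bond order. Accordingly, at the transition state of path 3, C3-N8 is further along than N8-C9, and C3-C1 is further along than N8-C9 at the transition state of path 3. The charges show C3 with a charge of 0.37 e at the transition state of path 3 and C1 with a charge of -0.21 e. On the whole, the transition state of path 3 is central.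

How do the two bonds to the carbonyl carbon go on path 2? The calculation finds that C3-C1 stands at 42% of its change in bond order at the transition state of path 2 and that C3-C9 stands at 42% of its change in bond order. In the comparison of the two, at the transition state of path 2, C3-C1 and C3-C9 are about equally far along. The departing carbon appears as C3 with a charge of 0.25 e at the transition state of path 2. Here too, the transition state of path 2 is central.

What does path 1 look like at its saddle point? By the calculation, C9-C6 stands at 54% of its change in bond order at the transition state of path 1, while C9-H9 stands at 28% of its change in bond order. For the hydrogen on the move, C9-H9 and C6-H9 are about equally far along at the transition state of path 1, and C9-C6 is further along than C6-H9 at the transition state of path 1. Overall, the transition state of path 1 is early.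

Where do the paths end in energy? As a convention, the level is ωB97M-V/def2-TZVP//B3LYP-D3(BJ)/def2-SVP in the gas phase and the energies are given in electronic energy, unless something else is named; a barrier is counted from the minimum at the reactant end of the path. The calculation places the three product sides in rising order of the reaction energy in electronic energy between the minima at the two ends of the path at ωB97M-V/def2-TZVP//B3LYP-D3(BJ)/def2-SVP in the gas phase: path 3, -63.1 kcal/mol; path 2, -47.0 kcal/mol; path 1, 30.7 kcal/mol.

How high are the barriers? On the order of the three, the blind forecast that the barriers would rise in the order path 2, path 3 and path 1 holds: in rising order of the barrier in electronic energy above the minimum at the reactant end of the path at ωB97M-V/def2-TZVP//B3LYP-D3(BJ)/def2-SVP in the gas phase: path 2, 12.6 kcal/mol; path 3, 42.5 kcal/mol; path 1, 74.6 kcal/mol.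

Which way does the fork go, and by what gap? According to the calculation, path 2 is favoured over path 3, of the paths computed. Between these two, the barrier in electronic energy above the minimum at the reactant end of the path at ωB97M-V/def2-TZVP//B3LYP-D3(BJ)/def2-SVP in the gas phase of path 3 lies 29.9 kcal/mol above that of path 2. Toward the remaining path, the barrier in electronic energy above the minimum at the reactant end of the path at ωB97M-V/def2-TZVP//B3LYP-D3(BJ)/def2-SVP in the gas phase of path 2 lies 62.0 kcal/mol below that of path 1.

What do the barriers look like at the level of the geometries? There the calculation gives an 11.2 kcal/mol barrier in electronic energy above the minimum at the reactant end of the path at B3LYP-D3(BJ)/def2-SVP in the gas phase on path 2. For the rearrangement it gives a 36.1 kcal/mol barrier in electronic energy above the minimum at the reactant end of the path at B3LYP-D3(BJ)/def2-SVP in the gas phase on path 3. For the hydrogen shift it gives a 68.5 kcal/mol barrier in electronic energy above the minimum at the reactant end of the path at B3LYP-D3(BJ)/def2-SVP in the gas phase on path 1.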